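`COC[C@@H:6]1[CH:4]=[CH:7][CH2:1][O:2][S@:3]1=O>>COC/[CH:6]=[CH:4]/[CH:7]=[CH2:1].O=[S:3]=[O:2]`

`O=C(C(F)(F)F)[C@@H:6]1[CH:4]=[CH:7][CH2:1][O:2][S@:3]1=O>>O=C(C(F)(F)F)/[CH:6]=[CH:4]/[CH:7]=[CH2:1].O=[S:3]=[O:2]`

Each of the two reactions drawn here, read from left to right, is a retro-hetero-Diels-Alder loss of sulfur dioxide from a sultine to a diene.

The methoxymethyl member and the trifluoroacetyl member start from the same six-membered ring, which runs C6, C4, C7, C1, O2, S3 and back to C6. C4 and C7 share the ring's carbon-carbon double bond, C1 is a methylene carbon bonded to O2, and S3 stands between O2 and C6 and carries one further oxygen as a sulfur-oxygen double bond. The same changes take place in both members. The C6-S3 bond breaks and the C1-O2 bond breaks, which opens the ring and frees the sulfur with its two oxygens. C6-C4 rises to a double bond, C7-C1 rises to a double bond, C4-C7 drops to a single bond, and O2-S3 rises to a double bond. The one group that differs stands on C6: a methoxymethyl group in the one member, a trifluoroacetyl group in the other. C6 is itself a reacting atom, one end of the C6-S3 bond that breaks. The products are sulfur dioxide and a diene that keeps the group on its end carbon C6, with C1 as the methylene carbon at the other end.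

A barrier means, for both members, the height above the reactant at its lowest located minimum; one set of geometries, from B3LYP-D3(BJ)/def2-SVP, serves both levels; two barriers that lie 1.0 kcal/mol or less apart count as too close to call; all barriers here are electronic energies in the gas phase.

The methoxymethyl member's barrier stands at 20.4 kcal/mol and the trifluoroacetyl member's at 13.7 kcal/mol at B3LYP/def2-SVP; the trifluoroacetyl member's is the lower by 6.7 kcal/mol.

At B3LYP-D3(BJ)/def2-SVP the calculation gives 20.7 kcal/mol for the methoxymethyl member and 14.1 kcal/mol for the trifluoroacetyl member; the gap is 6.6 kcal/mol, and the lower barrier is the trifluoroacetyl member's.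

Going from B3LYP/def2-SVP to B3LYP-D3(BJ)/def2-SVP, the barrier of the methoxymethyl member moves by +0.3 kcal/mol, that of the trifluoroacetyl member by +0.4 kcal/mol; the trifluoroacetyl member's barrier less the methoxymethyl member's makes a gap of -6.7 kcal/mol before the change and of -6.6 kcal/mol after, a move of 0.1 kcal/mol.

For the 240 pairs counted in this class, which 221 reactions make up, a single barrier moves by a median of 0.4 kcal/mol, the gap of a pair by a median of 0.2 kcal/mol, signs left aside; eight of ten gaps stay within 0.6 kcal/mol; where the gap is called at B3LYP/def2-SVP, in 113 pairs, the order holds at B3LYP-D3(BJ)/def2-SVP in 105, turns in none and is too close to call in 8; this pair is one of those counted.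

Where a further pair of the class comes in, the gap at B3LYP-D3(BJ)/def2-SVP is usually found within 0.6 kcal/mol of the gap at B3LYP/def2-SVP; a single barrier is another matter: its median move, 0.4 kcal/mol, is at least twice the gap's, 0.2 kcal/mol; how true either level is lies outside these numbers.

Worked on this pair: a move of 0.1 kcal/mol, within the allowance of 0.6 kcal/mol; and the order stands: the lower barrier is the trifluoroacetyl member's at B3LYP/def2-SVP and at B3LYP-D3(BJ)/def2-SVP.

How often such an estimate holds was counted on some computed cases of the class; for further cases it may hold less often.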